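I look at the drawing and nothing else: `Fc1ccc([C:4]2=[CH:5][CH2:6]O[CH2:9]2)cc1>>Fc1ccc(-[c:4]2[cH:5][cH:6]o[cH:9]2)cc1.[H][H]`. The ring has five atoms: C4, C5, C6, the oxygen and C9. The ring oxygen sits on both C6 and C9. C6 carries H6 and C9 carries H9. C5 is next to C6. C4 is next to C9 and carries a fluorophenyl group.

The step drawn here, read from left to right, is a loss of dihydrogen from a five-membered ring (a 1,4-elimination across the ring).

Now the bookkeeping. H6-H9 forms. H6-C6 breaks and C9-H9 breaks. C6-C5 rises to a double bond, C4-C9 rises to a double bond, and C5-C4 drops to a single bond.

How high should this be? The forecaster reasoned that both hydrogens would have to lean toward each other across the ring. The forecaster reasoned that stretching two strong bonds to hydrogen would come ahead of any real strength in the new one. The forecaster judged that the ring oxygen would weaken those bonds slightly. The forecaster thought the fluorophenyl group too remote from the hydrogens to matter for the barrier.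

And the balance of the step? The forecaster reasoned that two bonds from carbon to hydrogen would be traded for H6-H9, a carbon-carbon pi bond and the stabilisation of the furan ring. The forecaster judged that stabilisation modest. The forecaster argued that leaving out zero-point energy would push the electronic reaction energy further uphill. The step was expected to cost energy, with conjugation to the aryl ring offsetting a small part of it.

I need a convention before any number. Unless something else is named, an energy here is an electronic energy at ωB97M-V/def2-TZVP on geometries from B3LYP-D3(BJ)/def2-SVP in the gas phase, and a barrier is counted from the reactant at its lowest located minimum.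

The calculation gives a barrier of 54.2 kcal/mol in electronic energy above the reactant at its lowest located minimum at ωB97M-V/def2-TZVP//B3LYP-D3(BJ)/def2-SVP in the gas phase. The blind forecast of 55.0 kcal/mol for the barrier in electronic energy above the reactant at its lowest located minimum at ωB97M-V/def2-TZVP//B3LYP-D3(BJ)/def2-SVP in the gas phase lies 0.8 kcal/mol over the calculated value and counts as a hit.

The step as a whole comes to a 15.0 kcal/mol reaction energy in electronic energy between the separate, relaxed molecules of the two sides at ωB97M-V/def2-TZVP//B3LYP-D3(BJ)/def2-SVP in the gas phase. On that balance, the blind forecast of 14.0 kcal/mol for the reaction energy in electronic energy between the separate, relaxed molecules of the two sides at ωB97M-V/def2-TZVP//B3LYP-D3(BJ)/def2-SVP in the gas phase lies 1.0 kcal/mol under the calculated value and counts as a hit.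

That was the bare electronic energy. I add the zero-point term and have a barrier of 49.6 kcal/mol in electronic energy with zero-point energy above the reactant at its lowest located minimum at ωB97M-V/def2-TZVP//B3LYP-D3(BJ)/def2-SVP in the gas phase. Enthalpy gives a barrier of 49.1 kcal/mol in enthalpy above the reactant at its lowest located minimum at ωB97M-V/def2-TZVP//B3LYP-D3(BJ)/def2-SVP in the gas phase.

Now free energy. The free energy of activation is the free-energy gap between the saddle point and the reactant. The harmonic treatment gives a barrier of 50.4 kcal/mol in free energy (harmonic, 1 atm) above the reactant at its lowest located minimum at ωB97M-V/def2-TZVP//B3LYP-D3(BJ)/def2-SVP in the gas phase. The other standard state gives a barrier of 50.4 kcal/mol in free energy (harmonic, 1 M) above the reactant at its lowest located minimum at ωB97M-V/def2-TZVP//B3LYP-D3(BJ)/def2-SVP in the gas phase. Next I treat the low modes, which gives a barrier of 50.2 kcal/mol in free energy (low modes after Grimme, 1 atm) above the reactant at its lowest located minimum at ωB97M-V/def2-TZVP//B3LYP-D3(BJ)/def2-SVP in the gas phase. Its counterpart is a barrier of 50.2 kcal/mol in free energy (low modes after Grimme, 1 M) above the reactant at its lowest located minimum at ωB97M-V/def2-TZVP//B3LYP-D3(BJ)/def2-SVP in the gas phase.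

Same geometries, other levels. On the geometries optimised at B3LYP-D3(BJ)/def2-SVP, the saddle point's and those of the minima on both sides, the barrier in electronic energy above the reactant at its lowest located minimum in the gas phase comes to 51.5 kcal/mol at B3LYP-D3(BJ)/def2-SVP, 55.7 kcal/mol at ωB97X-D/6-311+G(d,p), 54.5 kcal/mol at ωB97X-D/def2-SVP and 54.2 kcal/mol at ωB97M-V/def2-TZVP. Against the geometry's own level, going from B3LYP-D3(BJ)/def2-SVP to ωB97X-D/def2-SVP//B3LYP-D3(BJ)/def2-SVP, in electronic energy in the gas phase, raises the barrier, counted from the reactant at its lowest located minimum, by 3.1 kcal/mol. Likewise, going from B3LYP-D3(BJ)/def2-SVP to ωB97X-D/6-311+G(d,p)//B3LYP-D3(BJ)/def2-SVP, in electronic energy in the gas phase, raises the barrier, counted from the reactant at its lowest located minimum, by 4.2 kcal/mol.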